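Which groups and bonds take part when this four-membered lactone comes apart, and what can I carry over from its barrier to a further reaction?

Start with the groups on the reacting atoms in the step as drawn, `C[C:3]1(C)[C:5](=O)[O:8][C@H:1]1C1OCCO1>>C[C:3](C)=[C:5]=O.C1COC([CH:1]=[O:8])O1`: C3 carries two methyl groups, and C1 carries one hydrogen and a five-membered ring that holds two oxygen atoms and two methylene groups. The step drawn here, read from left to right, is a [2+2] cycloreversion of a beta-lactone to a ketene and a carbonyl compound.

Now go around the reactant, `C[C:3]1(C)[C:5](=O)[O:8][C@H:1]1C1OCCO1`. Its four-membered ring runs from C1 to C3, on to C5, on to O8 and back to C1. C5 is the carbonyl carbon of the lactone: it is bonded to C3 and to the ring oxygen O8, and it bears a second oxygen outside the ring through a double bond. O8 links C5 to C1. C3 bears no hydrogen: its four bonds go to the two methyl carbons, to C1 and to C5. C1 is the one stereocentre drawn in the reactant. The ring carbon attached to C1 stands between the two oxygen atoms of the five-membered ring, and none of its bonds changes.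

Two bonds of the four-membered ring break, C3-C1 and O8-C5, and they lie opposite each other in that ring. C3-C5 rises to a double bond, and C5 keeps its oxygen outside the ring, which gives the ketene `C[C:3](C)=[C:5]=O` with both methyl groups on C3. C1-O8 rises to a double bond, and C1 keeps its hydrogen and the five-membered ring, which gives the aldehyde `O=CC1OCCO1`.

In this class one molecule passes through the saddle point; level, geometries and harmonic frequencies: B3LYP-D3(BJ)/def2-SVP, gas phase; both barriers count from the reactant at its lowest located minimum. Vibrations keep half a quantum each even at absolute zero: the zero-point energy; its change on the way to the saddle point goes into the barrier. 59.9 kcal/mol in electronic energy, 56.4 kcal/mol with zero-point energy: a correction of -3.5 kcal/mol. 166 reactions of the class are counted: their median correction is -3.0 kcal/mol, and four of five run from -3.5 kcal/mol to -2.6 kcal/mol. Among these reactions a correction of -3.0 kcal/mol brought the electronic barrier to the one with zero-point energy, within a margin of 0.5 kcal/mol, in at least four cases in five. For this reaction the median correction gives 56.9 kcal/mol, the computed barrier 56.4 kcal/mol: a gap of 0.5 kcal/mol, inside the margin.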